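A: We start at the reactant end, with `C[Si](C)(C)CO[C:8]([N:1](C)[SiH3:9])=[O:5]`. Si9 is a silyl silicon with three hydrogens, bonded to N1. N1 also carries a methyl group and C8. C8 holds O5 by a double bond and has a second oxygen, which leads through a methylene group to a trimethylsilyl group.

B: So O5 has C8 as its single neighbour here. What stands on the other side of the arrow?

A: `C[Si](C)(C)CO/[C:8](=[N:1]\C)[O:5][SiH3:9]`. Si9 is bonded to O5 there, and N1 has kept its methyl group and is joined to C8 by a double bond. The chain on the second oxygen is the same on both sides.

B: Name the step for me.

A: The step drawn here, read from left to right, is a 1,3-shift of a silyl group from nitrogen to oxygen.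

B: Which bonds does that touch?

A: Si9-O5 forms and Si9-N1 breaks. N1-C8 rises to a double bond and C8-O5 drops to a single bond.

B: N1 and O5 are both attached to C8, so Si9 moves between two atoms that share one neighbour. C8 stays bonded to both of them on either side of the arrow, and the three hydrogens stay on Si9 as drawn. What terms do we use for the numbers?

A: The level is B3LYP-D3(BJ)/def2-SVP in the gas phase and the energies are given in electronic energy, unless something else is named; a barrier is counted from the minimum at the reactant end of the path. Also, by bond order is meant the Wiberg bond order in the IAO basis.

B: Where does the transition state lie?

A: The transition state comes at 52% of the stretch of the path in which the bonds change. Judged by how far the bond changes have come, the transition state is central. The path has a single stage.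

B: Then the height. How high is the barrier?

A: The calculation gives a barrier of 19.7 kcal/mol in electronic energy above the minimum at the reactant end of the path at B3LYP-D3(BJ)/def2-SVP in the gas phase. Beside it stands a barrier of 17.5 kcal/mol in electronic energy above the minimum at the reactant end of the path at ωB97M-V/def2-TZVP//B3LYP-D3(BJ)/def2-SVP in the gas phase.

B: Take the atom that moves, Si9, and its two bonds, Si9-O5 and Si9-N1. Where do they stand around the top of the climb?

A: Looking at Si9, at 50% of the stretch of the path in which the bonds change the electronic energy at B3LYP-D3(BJ)/def2-SVP in the gas phase is 19.7 kcal/mol above the minimum at the reactant end of the path, with Si9-O5 at 1.94 Å (bond order 0.43), Si9-N1 at 2.01 Å (0.48).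

B: And past the top, what do Si9-O5 and Si9-N1 show?

A: There, at 76% of that stretch the energy is 17.2 kcal/mol, with Si9-O5 at 1.79 Å (bond order 0.61), Si9-N1 at 2.26 Å (0.25). The point at 76% of that stretch is not the path's end: its energy stands 3.5 kcal/mol above the minimum at the product end of the path. The step has a 13.7 kcal/mol reaction energy in electronic energy between the minima at the two ends of the path at B3LYP-D3(BJ)/def2-SVP in the gas phase.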